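`C[N:4]([C:5](c1ccncc1)=[O:1])[SiH:7](C)C>>C/[N:4]=[C:5](\c1ccncc1)[O:1][SiH:7](C)C`

`C[N:4]([C:5](C(F)F)=[O:1])[SiH:7](C)C>>C/[N:4]=[C:5](\C(F)F)[O:1][SiH:7](C)C`

The two reactions shown share their class: either one, taken from left to right as drawn, is a 1,3-shift of a silyl group from nitrogen to oxygen.

A single group separates the two structures: in the 4-pyridyl member, C5 bears a 4-pyridyl ring, attached through the ring carbon opposite the ring nitrogen; in the difluoromethyl member, C5 bears a difluoromethyl group, whose carbon also carries two fluorine atoms and one hydrogen. On the left-hand side of each reaction stands a neutral amide, with O1 doubly bonded to C5 and with a methyl group and the dimethylsilyl group around Si7 on N4. On the right-hand side stands a neutral isomer of that amide, with the dimethylsilyl group on O1 and with the methyl group on N4. In both reactions, the right-hand side has the new Si7-O1 bond, and the Si7-N4 bond is lost. N4-C5 rises to a double bond, and C5-O1 drops to a single bond. On each side of either reaction, the varied group sits directly on C5, an atom whose bonds to N4 and O1 change. The group's attachment atom lies two bonds from N4, two from O1 and three from Si7.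

One definition serves both members: right-hand side less left-hand side, taken between the reactant and the product, each at its lowest located minimum; the same structures, those optimised in the gas phase, are used in both media; the reaction energies compared are electronic ones, from the single level B3LYP-D3(BJ)/def2-SVP; two reaction energies within 1.0 kcal/mol of each other are too close to call; otherwise the more negative one is named as the lower.

In the gas phase, 3.2 kcal/mol is computed as the reaction energy of the 4-pyridyl member, 4.5 kcal/mol as that of the difluoromethyl member: a difference of 1.3 kcal/mol, and the 4-pyridyl member lies lower.

In a conductor-like polarizable continuum model of acetonitrile the reaction energy of the 4-pyridyl member is 5.9 kcal/mol and that of the difluoromethyl member 6.8 kcal/mol, 0.9 kcal/mol from each other: no lower member is named.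

On paper, the difluoromethyl member's reaction forwards and the 4-pyridyl member's backwards add up to an exchange, whose energy is the difluoromethyl member's reaction energy less the 4-pyridyl member's.

As the medium changes, the 4-pyridyl member's reaction energy shifts by +2.7 kcal/mol, the difluoromethyl member's by +2.3 kcal/mol; the difference was +1.3 kcal/mol and becomes +0.9 kcal/mol: a change of 0.4 kcal/mol.

For this class the count runs over 216 pairs, which draw on 160 reactions: the median sizes are 2.0 kcal/mol for the shift of a reaction energy and 0.4 kcal/mol for the change of a difference; in eight pairs out of ten the change stays at 0.6 kcal/mol or less; of 95 pairs with a lower member in the gas phase, that member is still the lower in the conductor-like model of acetonitrile in 68, the other one in none, and the call is too close in 27; this pair is part of that count.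

For a pair of the class that was not counted, take the difference in the conductor-like model of acetonitrile to be its value in the gas phase: within 0.6 kcal/mol of that value eight times out of ten; in 68 of the 95 ranked pairs the lower member stays the same; the 0.4 kcal/mol of a difference compares with 2.0 kcal/mol for a reaction energy on its own: at least double; agreement between the two settings is counted; the accuracy of the continuum model is a separate matter.

The rule, applied to this pair, misses by 0.4 kcal/mol, within the 0.6 kcal/mol allowed; and a ranking is possible in the gas phase (the 4-pyridyl member lower) but not in the conductor-like model of acetonitrile.

How often such an estimate holds was counted on some computed cases of the class; for further cases it may hold less often.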